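Student: Which bonds have to be made and broken in `C=C[C:1]#[N+:6][O-:8].COC(=O)[C:9]1=[CH:7]CCC1=O>>C=C[C:1]1=[N:6][O:8][C@@H:7]2CCC(=O)[C@:9]12C(=O)OC`, and what can I say of its reaction energy?

Tutor: Two bonds have to be made, C1-C9 and O8-C7.

The step drawn here, read from left to right, is a 1,3-dipolar cycloaddition of a nitrile oxide to an alkene.

No link between two atoms is lost outright in the drawing. What gives way is multiple bonding: C9-C7 drops to a single bond, and C1-N6 is triple on the left and double on the right.

Take the left side one molecule at a time. One partner is the nitrile oxide, with a vinyl group on C1, a formal positive charge on N6 and a formal negative charge on O8. The other partner is a five-membered ring ketone whose ring double bond is C9-C7. C9 bears a methyl ester group and stands next to the ketone carbon of the ring, while C7 bears one hydrogen.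

The pairing of ends is fixed by the new bonds: the carbon end of the nitrile oxide joins the ester-bearing C9, and its oxygen end joins the hydrogen-bearing C7.

The right side is one molecule with two five-membered rings sharing the C9-C7 bond. One is the ring of the ketone, and the other is new, made up of C1, N6, O8, C7 and C9. The formal charges on N6 and O8 are gone. C9 is a quaternary carbon, and both C7 and C9 are drawn as stereocentres with a defined configuration.

In this class two molecules become one; a single level serves throughout, B3LYP-D3(BJ)/def2-SVP in the gas phase, for geometries and harmonic frequencies too; both reaction energies are taken between the separate, relaxed molecules of the two sides, the reactant side's energy being taken off the product side's.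

The electronic reaction energy of this step, -40.3 kcal/mol, becomes -36.5 kcal/mol with zero-point energy: the correction amounts to +3.8 kcal/mol.

Zero-point energy is what vibrations hold even at absolute zero; two molecules end as one, so free motion has turned into further vibrations, and the product side holds more zero-point energy.

Leaving the class aside and counting all 22,029 computed steps in which two molecules become one, none larger than 28 non-hydrogen atoms, the median of the corrections is +4.5 kcal/mol and four in five fall between +3.4 kcal/mol and +5.6 kcal/mol; so a step of no known class is estimated by its electronic reaction energy plus 4.5 kcal/mol, with 1.1 kcal/mol as the margin. That margin comes from the classes counted, most of them cycloadditions, and holds less often outside them.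

+3.8 kcal/mol is the median correction of 1,539 counted steps of this one class; four in five of them lie from +3.0 kcal/mol to +4.6 kcal/mol; the step told here stands inside that range.

To estimate the reaction energy with zero-point energy of a further step of this class, add 3.8 kcal/mol to its electronic reaction energy and allow 0.8 kcal/mol, that range's farthest reach from its median; neither margin says how accurate a reaction energy is at this level: each measures the spread of the correction.

The coarser rule, worked on this step, gives -35.8 kcal/mol where the calculation has -36.5 kcal/mol: 0.7 kcal/mol apart, inside the coarser rule's margin of 1.1 kcal/mol.

With the class's median, -40.3 kcal/mol plus 3.8 kcal/mol, the estimate for this step, -36.5 kcal/mol, meets the computed value to the tenth; of the two the class's rule lands nearer.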